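Student: How high is the barrier when a methyl group and a hydrogen pass from one molecule to an alkene in a single ring, and how closely could one have called it from the drawings alone?

Let us begin with what the forecaster could see. It had the two drawn molecules, the list of bonds that change, and the method by which the energies were to be obtained. It had no energy, no length and no bond order. The full step is `C[CH:1]=[CH2:5].O[CH:7]([OH:4])[CH3:3]>>O[CH:7]=[O:4].C[CH:1]([CH3:5])[CH3:3]`. To fix the names, partner A is `[CH3:3][CH:7](O)[OH:4]`, which bears C3, O4, C7 and H4, and partner B is `[CH2:5]=[CH:1]C`, which bears C1 and C5. Reading the drawings, O4-H4 breaks and C7-C3 breaks, while H4-C5 forms and C3-C1 forms. The carbon-oxygen bond C7-O4 rises to a double bond, and C1-C5 drops to a single bond. At the transition state the reacting atoms form a ring of six atoms.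

Now the reasoning from the structures. The forecaster pictured the step as a transfer of two groups around one ring, of the ene type, with a methyl group migrating where a hydrogen usually would. It reasoned that the migrating carbon would have to pass through a five-coordinate arrangement between the carbon it leaves and the carbon it joins. Carbon was thought to be a poor bridging atom compared with hydrogen, and the forecaster expected this penalty to set the cost of the step. The second hydroxyl group on C7 was expected to help somewhat by supporting the developing carbonyl group. For the geometry, the forecaster expected the methyl carbon to sit about midway between its two carbon neighbours, with both partial bonds stretched and of equal length. The hydrogen transfer should be coupled to that motion. The forecaster judged that the balance of bonds made and lost would leave the reaction energy close to zero or mildly negative, and it concluded that such a saddle point would lie in the middle of the path.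

Then the calculation, starting with the geometry. In partner A the optimised structures show C7-C3 measuring 1.52 Å at the reactant end of the path, and the same bond appears as C7-C3 measuring 1.99 Å at the transition state. The forecast of 2.15 Å for C7-C3 came out 0.16 Å too long. The new carbon-carbon contact comes next: the saddle point has C3-C1 measuring 2.40 Å, against C3-C1 measuring 1.53 Å at the product end of the path. On that distance, the blind forecast of 2.15 Å for C3-C1 at the transition state came out 0.25 Å too short. The hydrogen is found with O4-H4 measuring 1.51 Å and H4-C5 measuring 1.19 Å.

How far has each bond come? A word on the definitions: the charges are IAO charges and the bond orders are of Wiberg's kind, in the IAO basis, at B3LYP-D3(BJ)/def2-SVP. For the carbon pair, C7-C3 has made 45% of its change in bond order at the transition state, and C3-C1 has made 33% of its change in bond order. For the hydrogen, O4-H4 has made 74% of its change in bond order, and H4-C5 has made 69% of its change in bond order. Over the whole set, on average the four forming and breaking bonds stand at 55% of their change in bond order. As to where the saddle point lies on the path, the blind forecast that the transition state would be central holds: the saddle point is central.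

What does it cost to reach this geometry? The convention comes before any energy: the level is ωB97M-V/def2-TZVP//B3LYP-D3(BJ)/def2-SVP in the gas phase and the energies are given in electronic energy, unless something else is named; a barrier is counted from the complex of the two partners. A split of the cost between the two molecules is available, and the 110.7 kcal/mol of electronic energy to distort partner A, the 21.6 kcal/mol of electronic energy to distort partner B and the electronic interaction energy of -60.6 kcal/mol between them add up to the barrier of 71.7 kcal/mol in electronic energy above the separated molecules at B3LYP-D3(BJ)/def2-SVP in the gas phase. Across the whole step the computed path has a reaction energy in electronic energy between the minima at the two ends of the path at ωB97M-V/def2-TZVP//B3LYP-D3(BJ)/def2-SVP in the gas phase that comes to -23.0 kcal/mol. At this level the reaction energy came out more negative than the forecaster had expected. Your question about the height is answered by a barrier in electronic energy above the complex of the two partners at ωB97M-V/def2-TZVP//B3LYP-D3(BJ)/def2-SVP in the gas phase that comes to 86.6 kcal/mol. The blind forecast of 72.0 kcal/mol for the barrier in electronic energy above the complex of the two partners at ωB97M-V/def2-TZVP//B3LYP-D3(BJ)/def2-SVP in the gas phase came out 14.6 kcal/mol too low.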